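Looking at `C=C1C(N)C1CC(C)=O` beside `C=CC(=C)C(N)C(C)=O`, the forecaster thought of an acyl shift: the acetyl carbon would hop from one carbon to another while the three-membered ring opens. Before retelling the reasoning, here is what the drawn structures say, with labels: `C=C1[CH:5](N)[CH:6]1[CH2:7][C:2](C)=O>>C=C([CH:5](N)[C:2](C)=O)[CH:6]=[CH2:7]`. In the reactant C5 carries the amino group and is a ring atom next to C6, and C6 carries the methylene C7, which is bonded to the carbonyl carbon C2. In the product C5 is bonded to C2, the ring is gone, and C6 and C7 are a vinyl group. So C5-C2 forms, C5-C6 breaks, C2-C7 breaks, and C6-C7 rises to a double bond. The four reacting atoms make a four-membered ring at the saddle point.

The forecaster reasoned that opening the small ring and gaining a conjugated diene would put the product well below the reactant. It reasoned that the amino group would stabilise whatever character develops at C5 as the ring bond stretches, and that the carbonyl carbon would be drawn toward C5. Against this, the forecaster argued that moving a carbon should cost more than moving a hydrogen, and that a shift of this kind should be poorly served by its orbitals. The barrier was therefore expected to stay high in spite of the help from ring opening and the amino group. For the geometry, the forecaster pictured C2 as a long-range bridge between C7 and C5. The ring bond C5-C6 should then be stretched beyond a single bond but short of a nonbonded distance, and the new bond C5-C2 should be somewhat longer than that. With the old bond partly broken and the new one partly made, the forecaster judged that the transition state would be central.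

Now the calculation, geometry first. The saddle point shows lengths of 2.30 Å for C5-C2 and 2.18 Å for C5-C6 and 1.94 Å for C2-C7 at the transition state. For the two bonds at C5, C5-C2 at the transition state, 2.30 Å, is longer than C5-C6, 2.18 Å. To put a figure on how much bonding is left, a definition is needed: by bond order is meant the Wiberg bond order in the IAO basis, by charge the IAO charge, at B3LYP-D3(BJ)/def2-SVP on the data set's geometries. On the ring bond and the acyl bond: the bond order of C5-C6 at the transition state, 0.16, is smaller than that of C2-C7, 0.45. The new bond has a C5-C2 bond order of 0.27 at the transition state, and the vinyl group in the making has a C6-C7 bond order of 1.25. Expressed as shares of each bond's change: C5-C6 has made 83% of its change in bond order, C2-C7 has made 53% of its change in bond order, and C5-C2 has made 28% of its change in bond order. Over the set, the three forming and breaking bonds have made 55% of their change in bond order on average. The charges on the two atoms of the acyl bond come out as a charge of -0.32 e on C7 and a charge of 0.33 e on C2.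

The energies need their convention spelled out: what follows is electronic energy at B3LYP-D3/TZVP in the gas phase wherever nothing else is named, with each barrier counted from the reactant as the data set optimised it on its own. The RGD1 data set gives the energies, at B3LYP-D3/TZVP; ours, on the set's geometries, are the bond orders and charges, at B3LYP-D3(BJ)/def2-SVP; the set assigned the saddle point to this reaction with a trained classifier, and it reports no path followed from it at a DFT level. For the forward step the calculation gives a barrier of 54.8 kcal/mol in electronic energy at B3LYP-D3/TZVP in the gas phase (above the reactant as the data set optimised it on its own). For the balance between the two sides it gives a reaction energy in electronic energy at B3LYP-D3/TZVP in the gas phase (between the molecules of the two sides, each as the data set optimised it on its own) that comes to -21.0 kcal/mol. For the way back it gives a reverse barrier of 75.7 kcal/mol in electronic energy at B3LYP-D3/TZVP in the gas phase (above the product as the data set optimised it on its own).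

That leaves the verdicts, item by item. On the new bond: the blind forecast of 2.20 Å for C5-C2 at the transition state came out 0.10 Å too short, which counts as a hit. On the ring bond: the forecast of 2.10 Å for C5-C6 came out 0.08 Å too short, which counts as a hit. On the look of the saddle point: the blind forecast that the transition state would be central holds: the transition state is central. On the height of the climb: the blind forecast of 38.0 kcal/mol for the barrier in electronic energy at B3LYP-D3/TZVP in the gas phase (above the reactant as the data set optimised it on its own) came out 16.8 kcal/mol too low.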